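What could the forecaster see, and what not? It had the two drawn structures, the list of changing bonds, the method and the medium. It had no energy, no length and no bond order from the calculation.

The structures are these. The reactant is `CC(C)=[C:1](O)[C:2]([OH:5])=[CH2:8]` and the product is `[H]/[O+:5]=[C-:2]/[CH2:8][C:1](O)=C(C)C`. C1 carries a hydroxyl group and the isopropylidene group, and it is bonded to C2. C2 carries the hydroxyl oxygen O5 and is drawn with a double bond to the terminal methylene C8. In the step C1-C2 breaks and C1-C8 forms. C1 therefore moves from one end of the drawn double bond to the other. In the product C2 is left with two neighbours, O5 and C8, and it is drawn with a formal negative charge beside a formal positive charge on O5. At the saddle point C1, C2 and C8 make up a three-membered ring, and O5 stands outside it.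

How did the forecaster get from there to numbers? The forecaster reasoned that the step gives up a conjugated pair of double bonds and creates a divalent carbon, so that it should cost a great deal of energy. It reasoned that the reverse migration into the divalent carbon should need almost no activation, so that the forward barrier should lie close to the reaction energy. The forecaster thought that the hydroxyl group on C2 and the enol on the migrating fragment would ease the cost somewhat. From the costly product the forecaster concluded that the transition state should be late. It pictured C1 already close to C8, and it expected the old bond to C2 to be considerably stretched.

What has to be known before anything else? Where C1 stands between its two partners. For the new bond the optimised saddle point has C1-C8 measuring 1.78 Å at the transition state, against C1-C8 measuring 1.52 Å at the product end of the path. On that distance, the blind forecast of 1.70 Å for C1-C8 at the transition state was 0.08 Å too short, which counts as a hit. The old bond comes next: the same structure shows C1-C2 measuring 1.63 Å, set beside C1-C2 measuring 1.48 Å at the reactant end of the path. The blind forecast of 2.05 Å for C1-C2 at the transition state was 0.42 Å too long.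

Is this structure truly a saddle point for the migration? The vibrational analysis yields a single imaginary frequency of 410i cm-1, and within that mode C1-C8 makes up 80% of the stretching of the two forming and breaking bonds in the imaginary mode.

Lengths alone do not say how far a bond has changed, and a second yardstick is needed. Here bond orders are Wiberg bond orders in the IAO basis and charges are IAO charges, at B3LYP-D3(BJ)/def2-SVP. By that yardstick C1-C8 has made 56% of its change in bond order at the transition state, while C1-C2 has made 31% of its change in bond order. The sequence along the whole path is a separate question, and there along the path C1-C2 lags behind C1-C8. The other two labelled bonds can be asked about as well: the calculation finds a C2-C8 bond order of 1.31 at the transition state and a C2-O5 bond order of 1.02. And what of the charge on the carbon that C1 leaves? C2 carries a charge of 0.18 e on C2 at the reactant end of the path and a charge of -0.09 e on C2 at the transition state.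

Where, then, does the saddle point lie along the path? On average the two forming and breaking bonds stand at 44% of their change in bond order. Regarding its position, the blind forecast that the transition state would be late does not hold: the transition state is central.

The remaining question is how high the climb is, and a convention must be fixed for it: what follows is electronic energy at ωB97M-V/def2-TZVP on geometries from B3LYP-D3(BJ)/def2-SVP in the gas phase wherever nothing else is named, with each barrier counted from the minimum at the reactant end of the path. The ends of the path are separated by a 43.5 kcal/mol reaction energy in electronic energy between the minima at the two ends of the path at ωB97M-V/def2-TZVP//B3LYP-D3(BJ)/def2-SVP in the gas phase. For the climb itself the computation arrives at a barrier in electronic energy above the minimum at the reactant end of the path at ωB97M-V/def2-TZVP//B3LYP-D3(BJ)/def2-SVP in the gas phase that comes to 66.1 kcal/mol. Against this value, the blind forecast of 58.0 kcal/mol for the barrier in electronic energy above the minimum at the reactant end of the path at ωB97M-V/def2-TZVP//B3LYP-D3(BJ)/def2-SVP in the gas phase was 8.1 kcal/mol too low. At this level the barrier also lies further above the reaction energy than the forecaster expected, so the reverse migration needs more activation than was forecast.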